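Start with the groups on the reacting atoms, as drawn in `CN(C)C(=O)[CH:4]=[N+:9]=[N-:6].C[C:8]([N+](=O)[O-])=[CH2:7]>>CN(C)C(=O)[C@H:4]1[N:9]=[N:6][C@@:8](C)([N+](=O)[O-])[CH2:7]1`. The step drawn here, read from left to right, is a 1,3-dipolar cycloaddition of a diazo compound to an alkene. In the diazo compound, C4 carries one hydrogen and the dimethylamide group, attached through its carbonyl carbon. C4 is doubly bonded to N9, the nitrogen with the formal plus charge, and N9 is doubly bonded in turn to N6, the end nitrogen with the formal minus charge. The alkene is a nitroalkene: C7 is a methylene end with two hydrogens, and C8 carries a methyl group and a nitro group. The right-hand side is one molecule, with a ring of five atoms running C4, N9, N6, C8, C7 and back to C4. The new bonds are C4-C7 and N6-C8. C4-N9 drops to a single bond, and C7-C8 drops to a single bond. No bond is lost outright. The formal charges on N9 and N6 are gone on the product side. In the ring, C8 is bonded to N6, C7, the methyl group and the nitro group, while C4 is bonded to N9, C7, its hydrogen and the dimethylamide group. The product is drawn with a defined configuration at both of these carbons. The geometries come from B3LYP-D3(BJ)/def2-SVP and stay the same at both levels; each reaction energy is taken between the separate, relaxed molecules of the two sides; all energies are electronic energies in the gas phase. For this step the calculation gives a reaction energy of -27.3 kcal/mol at B3LYP-D3(BJ)/def2-SVP and of -31.0 kcal/mol at ωB97M-V/def2-TZVP, a shift of -3.7 kcal/mol. Over 719 counted steps of this class, the median shift is -5.9 kcal/mol and eight of ten fall between -7.4 kcal/mol and -4.4 kcal/mol; this step is among those counted and lies over that span. With a further step of this class in hand, take 5.9 kcal/mol off its reaction energy at B3LYP-D3(BJ)/def2-SVP to estimate the one at ωB97M-V/def2-TZVP, give or take 1.5 kcal/mol, that span's farthest reach from its median; that margin is on the change of level alone. On this step: -27.3 kcal/mol less 5.9 kcal/mol gives -33.2 kcal/mol; the value computed at ωB97M-V/def2-TZVP is -31.0 kcal/mol; the difference, 2.2 kcal/mol, is outside the margin.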